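I start at the reactant end of the path, with every bond still as drawn. The reaction is `C[CH2:8][OH:4].CC(C)(F)[CH:2]=[O:5]>>C[CH:8]=[O:4].CC(C)(F)[CH2:2][OH:5]`. As drawn, from left to right, this step is an uncatalysed transfer of two hydrogens from an alcohol to a carbonyl group.

I read the left side now. The alcohol `C[CH2:8][OH:4]` carries H4 on O4 and H8 on C8, and C8 also holds a methyl group. The carbonyl partner `CC(C)(F)[CH:2]=[O:5]` has O5 double-bonded to C2, and C2 is attached to a carbon bearing a fluorine and two methyl groups. Then the right side. In `C[CH:8]=[O:4]`, C8 and O4 are joined by a double bond. In `CC(C)(F)[CH2:2][OH:5]`, the former H8 sits on C2 and the former H4 sits on O5.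

I write the changes down, one at a time. H8-C2 forms. H4-O5 forms. H8-C8 breaks. O4-H4 breaks. That makes two bonds forming and two breaking. C8-O4 rises to a double bond. C2-O5 drops to a single bond. So H8 travels from carbon to carbon, and H4 travels from oxygen to oxygen. The carbon with the fluorine keeps all its bonds as drawn. That settles what the drawing can tell me.

Now I fix the terms for the numbers. Unless the sentence names something else, read every energy as electronic energy at B3LYP-D3(BJ)/def2-SVP in the gas phase and every barrier as measured from the complex of the two partners. Also, by bond order is meant the Wiberg bond order in the IAO basis, by charge the IAO charge.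

I watch four bonds from here on: H8-C2, H4-O5, H8-C8 and O4-H4. Where do these four stand at the start of the stretch in which they change? In the calculation, at 3% of the stretch of the path in which the bonds change, the electronic energy at B3LYP-D3(BJ)/def2-SVP in the gas phase is 7.3 kcal/mol above the complex of the two partners, with H8-C2 at 1.92 Å (bond order 0.05), H4-O5 at 1.74 Å (0.08), H8-C8 at 1.11 Å (0.88), O4-H4 at 0.97 Å (0.79).

I stay with H8 and H4, the two atoms in transit. Where does the transition state lie? The transition state is reached at 54% of the stretch of the path in which the bonds change. How high is it? The climb comes out as a barrier of 25.4 kcal/mol at B3LYP-D3(BJ)/def2-SVP in the gas phase, in electronic energy, above the complex of the two partners. Beside it I set a barrier of 30.1 kcal/mol at ωB97M-V/def2-TZVP//B3LYP-D3(BJ)/def2-SVP in the gas phase, in electronic energy, above the complex of the two partners.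

How far have H8-C2, H4-O5, H8-C8 and O4-H4 come at the transition state? At the transition state the four forming and breaking bonds stand, on average, at 50% of their change in bond order; under 40% counts as early and over 60% as late, so it is central; the per cent of the stretch measures something else, the place on the way.

I move on along the path and look again at C2 and C8, the two carbons that trade H8. Where do the four bonds stand further on? On the computed path, at 76% of the stretch of the path in which the bonds change, the electronic energy at B3LYP-D3(BJ)/def2-SVP in the gas phase is 13.3 kcal/mol above the complex of the two partners, with H8-C2 at 1.12 Å (bond order 0.81), H4-O5 at 0.99 Å (0.71), H8-C8 at 1.66 Å (0.12), O4-H4 at 1.48 Å (0.16).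

The path goes on beyond the point at 76% of that stretch: the energy there is still 18.7 kcal/mol above the minimum at the product end of the path. The calculation gives a reaction energy of -5.4 kcal/mol at B3LYP-D3(BJ)/def2-SVP in the gas phase, in electronic energy, between the minima at the two ends of the path.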